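`N[N:3]=[CH2:6].C=[CH:7][C:8](=O)CO`

The ring where the bonds change holds four reacting atoms at the saddle point, N3, C6, C8 and C7, and the step is drawn as `N[N:3]=[CH2:6].C=[CH:7][C:8](=O)CO>>C=[CH:7][N:3](N)[CH2:6][C:8](=O)CO`. In this step a carbon-carbon bond forms, a carbon-nitrogen bond forms, a carbon-carbon bond breaks and a carbon-nitrogen double bond becomes a single bond; the steps of its class, steps that start from two molecules, taken from a public data set and computed anew, all share this pattern of bonds between the same elements. In the steps of one class the same bonds change and the same ones share an atom; the members have at most 10 non-hydrogen atoms.

One partner is the hydrazone of formaldehyde: C6 is a methylene carbon with two hydrogens, double-bonded to N3, and N3 also carries an amino group. The other partner is a vinyl ketone with a hydroxymethyl group. C7 is the inner carbon of the vinyl group, a carbon with one hydrogen and a double bond to the terminal methylene, and it has a single bond to the carbonyl carbon C8. C8 has no hydrogen and bears the carbonyl oxygen and the hydroxymethyl group.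

In this step C6-C8 forms, joining the methylene carbon of the hydrazone to the carbonyl carbon, and N3-C7 forms, joining the nitrogen to the vinyl carbon. C8-C7 breaks, and C6-N3 drops to a single bond. New in the product is the chain from C7 through N3 and C6 to C8: N3 now bears the vinyl group and the amino group along with C6, and C6 is a methylene carbon between N3 and the ketone carbon.

Measured from the separated molecules, the two barriers share one level, B3LYP-D3(BJ)/def2-SVP, which also gave geometries and harmonic frequencies; each gas counts as ideal, 1 atm, 298.15 K; in this class two molecules meet at the saddle point. A Gibbs free energy of activation adds to the electronic barrier the changes in zero-point energy, thermal enthalpy and, times minus the temperature, entropy. This step has an electronic barrier of 63.9 kcal/mol; in free energy it stands at 77.9 kcal/mol: a correction of +14.0 kcal/mol. At the saddle point the two partners travel and tumble as one body; the free motion that is lost shows in the entropy term, +13.9 kcal/mol by itself. Over 41 counted steps of the class: a median correction of +13.5 kcal/mol, +12.0 kcal/mol to +14.2 kcal/mol for four in five; this step's correction lies inside that range. For a further step of the class: its electronic barrier plus 13.5 kcal/mol, margin 1.5 kcal/mol: enough in at least four of five counted steps. Here: 77.4 kcal/mol by the sum, 77.9 kcal/mol by the calculation: 0.5 kcal/mol apart, inside the margin. With the geometries unchanged, a better level, ωB97M-V/def2-TZVP, gives this step an electronic barrier of 72.3 kcal/mol.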